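In `Cl[c:3]1nc[cH:5][n:6][n:2]1.C1COC(C[C:9]#[CH:1])O1>>Cl[c:3]1nc[cH:5][cH:1][c:9]1CC1OCCO1.[N:6]#[N:2]`, the six-membered ring on the left holds three nitrogen atoms, and its two reacting carbons carry a chlorine atom on C3 and a hydrogen atom on C5. C3 lies between N2 and the third ring nitrogen, which has no label; C5 is bonded to N6 and to an unlabelled ring carbon bearing hydrogen. N2 and N6 are bonded to each other, and they link the two reacting carbons along one side of the ring. The partner is a terminal alkyne: C1 bears a hydrogen atom, and C9 bears a methylene group. That methylene group joins C9 to the acetal carbon of a five-membered ring with two oxygen atoms, a dioxolane.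

The step drawn here, read from left to right, is a Diels-Alder reaction of a triazine or pyridazine with an alkyne in which dinitrogen leaves in the same kinetic step. From the saddle point the path followed at this level leads down to the aromatic ring and dinitrogen and passes the bicyclic adduct's geometry without stopping at a minimum.

Two bonds form, C3-C9 and C5-C1, and these attach the two alkyne carbons to the two reacting ring carbons. Two bonds break, C3-N2 and N6-C5, and these release N2 and N6 as dinitrogen, `N#N`. The C9-C1 triple bond of the alkyne stands in the product as a ring bond. The new ring in `Cl[c:3]1nc[cH:5][cH:1][c:9]1CC1OCCO1` is a pyridine, six-membered with one nitrogen atom: C3 bears the chlorine atom and is bonded to C9, which bears the methylene group with its dioxolane, and C5 and C1, now bonded to each other, each bear a hydrogen atom.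

Barriers from the separated molecules, in electronic energy, in the gas phase, on geometries optimised at B3LYP-D3(BJ)/def2-SVP. -0.3 kcal/mol: by so much this step's barrier moves from M06-2X/def2-TZVP, 24.3 kcal/mol, to ωB97M-V/def2-TZVP, 24.0 kcal/mol. The moves of 296 steps computed alike in its class have the median -0.5 kcal/mol; eight of ten moves range from -1.0 kcal/mol to -0.1 kcal/mol: this step lies inside that span. The class's median move, -0.5 kcal/mol, is slight, and the allowance is what counts; take the barrier at M06-2X/def2-TZVP of a next step computed alike and add the median of its class; the barrier at ωB97M-V/def2-TZVP should lie within 0.5 kcal/mol of that: in eight of ten cases or more a counted step stayed within the allowance. With no median added, this step's two barriers, 24.3 kcal/mol and 24.0 kcal/mol, are 0.3 kcal/mol apart; the sum comes to 23.8 kcal/mol with the median, 0.2 kcal/mol away: within the allowance. The 296 steps counted do not include this step.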